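Student: When someone quotes "the barrier" for `N#C/[CH:4]=[CH:2]/[CH:1]=[CH2:9].c1coc([C:8](c2ccco2)=[S:7])c1>>N#C[C@H:4]1[CH:2]=[CH:1][CH2:9][S:7][C:8]1(c1ccco1)c1ccco1`, which number do they mean?

Tutor: Start with the bonds. C4-C8 and C9-S7 form, one at each end of the diene. C8-S7 drops to a single bond. C4-C2 drops to a single bond, C1-C9 drops to a single bond, and C2-C1 rises to a double bond. C4 carries the cyano group, C9 is the methylene end, and C8 carries two furan rings. The product holds a six-membered ring with sulfur in it. As drawn, from left to right, this step is a hetero-Diels-Alder reaction of a diene with a thiocarbonyl compound.

One saddle point stands between the two ends of this path, and three questions are open. How high is it? In which kind of energy? Counted from where?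

To begin, unless something else is named, an energy here is an electronic energy at ωB97M-V/def2-TZVP on geometries from B3LYP-D3(BJ)/def2-SVP in the gas phase and a barrier is counted from the separated molecules. On that footing the calculation finds a barrier of 9.0 kcal/mol in electronic energy above the separated molecules at ωB97M-V/def2-TZVP//B3LYP-D3(BJ)/def2-SVP in the gas phase. Zero-point energy brings a barrier of 10.3 kcal/mol in electronic energy with zero-point energy above the separated molecules at ωB97M-V/def2-TZVP//B3LYP-D3(BJ)/def2-SVP in the gas phase. Enthalpy then gives a barrier of 9.5 kcal/mol in enthalpy above the separated molecules at ωB97M-V/def2-TZVP//B3LYP-D3(BJ)/def2-SVP in the gas phase. The next kind, free energy, comes to a barrier of 24.9 kcal/mol in free energy (harmonic, 1 atm) above the separated molecules at ωB97M-V/def2-TZVP//B3LYP-D3(BJ)/def2-SVP in the gas phase.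

The treatment of low modes after Grimme places each vibration's entropy between that of a harmonic oscillator and that of a free rotor, closer to the rotor the softer the vibration, while zero-point energy and enthalpy stay harmonic. With it the figure is a barrier of 25.2 kcal/mol in free energy (low modes after Grimme, 1 atm) above the separated molecules at ωB97M-V/def2-TZVP//B3LYP-D3(BJ)/def2-SVP in the gas phase.

The standard state is the last choice. The harmonic treatment then stands at a barrier of 23.0 kcal/mol in free energy (harmonic, 1 M) above the separated molecules at ωB97M-V/def2-TZVP//B3LYP-D3(BJ)/def2-SVP in the gas phase. The treatment after Grimme comes to a barrier of 23.3 kcal/mol in free energy (low modes after Grimme, 1 M) above the separated molecules at ωB97M-V/def2-TZVP//B3LYP-D3(BJ)/def2-SVP in the gas phase.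

All of these count from the separated molecules. Where else can the count begin? The climb in electronic energy is then a barrier of 13.4 kcal/mol in electronic energy above the complex of the two partners at ωB97M-V/def2-TZVP//B3LYP-D3(BJ)/def2-SVP in the gas phase. Free energy counted from that complex comes to a barrier of 17.7 kcal/mol in free energy (harmonic, 1 M) above the complex of the two partners at ωB97M-V/def2-TZVP//B3LYP-D3(BJ)/def2-SVP in the gas phase.

Where does the step lead? The step has a reaction energy of -24.1 kcal/mol in electronic energy between the minima at the two ends of the path at ωB97M-V/def2-TZVP//B3LYP-D3(BJ)/def2-SVP in the gas phase. The calculation also gives a reaction energy of -12.0 kcal/mol in electronic energy between the minima at the two ends of the path at B3LYP-D3(BJ)/def2-SVP in the gas phase.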